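`COC[C:2]1=[CH:5][C:1](=O)[C@@H:8]1[Si](C)(C)C`

C1-C8 has to break: that is what you read off `COC[C:2]1=[CH:5][C:1](=O)[C@@H:8]1[Si](C)(C)C>>COC/[C:2]([CH:5]=[C:1]=O)=[CH:8]\[Si](C)(C)C`, and no new bond joins atoms that were apart. What else changes? C2-C8 rises to a double bond, C1-C5 rises to a double bond, and C5-C2 drops to a single bond. The step drawn here, read from left to right, is an electrocyclic ring opening of a cyclobutenone to a vinylketene.

Now look at what sits on those atoms. The reactant holds a four-membered ring of carbons. C8 bears the trimethylsilyl group and a hydrogen, C2 bears the methoxymethyl group, C5 bears a hydrogen, and C1 bears the carbonyl oxygen. Then look at the product. The ring is gone, C1 has double bonds on both sides, one to C5 and one to its oxygen, and the silyl group stays on C8.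

You have some questions to carry along. How long is C1-C8 at the saddle point? Do the three other ring bonds move with it? What happens to the charge at each end of the breaking bond? How high is the climb, and where does the step end?

Take the length. The calculation starts from a C1-C8 distance of 1.57 Å at the reactant end of the path and reaches a C1-C8 distance of 2.12 Å at the transition state. Before you go on to bond orders, one convention: bond orders are Wiberg bond orders in the IAO basis and charges are IAO charges, at B3LYP-D3(BJ)/def2-SVP. How far has the breaking bond come? The optimised structure shows C1-C8 with a bond order of 0.43 at the transition state, and C1-C8 has covered 57% of the way to its product bond order. And the three ring bonds that change their order? There you find C1-C5 with a bond order of 1.33, C2-C8 with a bond order of 1.31 and C5-C2 with a bond order of 1.41.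

What about the two ends of the breaking bond? The ring carries a charge of 0.38 e on C1 at the reactant end of the path and a charge of -0.44 e on C8. The saddle point carries a charge of 0.40 e on C1 at the transition state and a charge of -0.52 e on C8.

Where between reactant and product does this structure lie? The saddle point is central. And how many stages are there on the way? The path has a single stage.

Now for the height, and first a word on the energies: energies are given in electronic energy at ωB97X-D/def2-SVP//B3LYP-D3(BJ)/def2-SVP in the gas phase, unless something else is named, and a barrier is counted from the minimum at the reactant end of the path. How high is the climb to that saddle point? The climb comes out as a barrier of 31.3 kcal/mol at ωB97X-D/def2-SVP//B3LYP-D3(BJ)/def2-SVP in the gas phase, in electronic energy, above the minimum at the reactant end of the path. And where does the step end, once the vinylketene has formed? The step closes with a reaction energy of 4.0 kcal/mol at ωB97X-D/def2-SVP//B3LYP-D3(BJ)/def2-SVP in the gas phase, in electronic energy, between the minima at the two ends of the path. A path's ends need not be the lowest conformers: between the lowest located minima of the two sides, ωB97M-V/def2-TZVP gives an electronic reaction energy of -2.2 kcal/mol, so the reaction as a whole is downhill.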